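`C[B:3](C)[C@@H:4]1[CH:2]=[CH:5][CH:1]=[C:7]1C(F)F>>C[B:3](C)[C@H:2]1[CH:4]=[C:7](C(F)F)[CH:1]=[CH:5]1`

`C[B:3](C)[C@H:4]1[CH:2]=[CH:5][CH:1]=[C:7]1C1CC1>>C[B:3](C)[C@@H:2]1[CH:4]=[C:7](C2CC2)[CH:1]=[CH:5]1`

The two reactions drawn here belong to one class: read from left to right, each is a [1,5]-sigmatropic shift of a boryl group around a cyclopentadiene ring.

What stays the same in the difluoromethyl member and the cyclopropyl member is the frame. Each starts from a five-membered carbon ring, which runs C4, C2, C5, C1, C7 and back to C4. It has a double bond between C2 and C5 and another between C1 and C7. C4 is the one saturated ring carbon, and it carries a hydrogen and the boron B3, which bears two methyl groups. In both reactions B3-C4 breaks and B3-C2 forms, so the boron ends up on the neighbouring ring carbon. C2-C5 and C1-C7 each drop to a single bond, while C4-C7 and C5-C1 each rise to a double bond. One group is changed, and it sits on C7: a difluoromethyl group in the difluoromethyl member, a cyclopropyl ring joined through one of its carbons in the cyclopropyl member. C7 makes no bond to boron at either end; it is joined directly to C4, so the group stands next to a reacting atom. Each product is again a cyclopentadiene and an isomer of its reactant, with C2 as the saturated ring carbon bearing hydrogen and boron, and the changed group still on C7.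

One set of geometries, from the gas phase, serves both media; the two barriers have the same kind of zero: the reactant at its lowest located minimum; at 1.0 kcal/mol or less a gap counts as too close to call; every barrier below is an electronic energy at B3LYP-D3(BJ)/def2-SVP.

In the gas phase the barrier is 7.1 kcal/mol for the difluoromethyl member and 3.6 kcal/mol for the cyclopropyl member; between the two lies a gap of 3.5 kcal/mol, the cyclopropyl member being the lower.

For the difluoromethyl member the barrier in a conductor-like polarizable continuum model of acetonitrile is 7.0 kcal/mol, for the cyclopropyl member it is 3.7 kcal/mol; the cyclopropyl member's is the lower by 3.3 kcal/mol.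

The difluoromethyl member's barrier moves by -0.1 kcal/mol from the gas phase to the conductor-like model of acetonitrile, the cyclopropyl member's by +0.1 kcal/mol; the cyclopropyl member's barrier less the difluoromethyl member's makes a gap of -3.5 kcal/mol before the change and of -3.3 kcal/mol after, a move of 0.2 kcal/mol.

With 71 pairs of 53 reactions of this class counted, barriers move by 0.1 kcal/mol in the median, gaps by 0.2 kcal/mol, each taken without its sign; in eight of ten pairs the gap moves by 0.9 kcal/mol at most; 45 of the pairs have a gap that is called in the gas phase: in the conductor-like model of acetonitrile the order is kept in 30 of these, turned round in none and too close to call in 15; this pair is among those counted.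

For a further pair of this class, the gap in the gas phase carries over to the conductor-like model of acetonitrile as it is, within 0.9 kcal/mol in eight cases of ten; a single barrier moves no further here than a gap: 0.1 kcal/mol in the median against 0.2 kcal/mol; what is counted is what the change of medium does to a pair's gap, not the error of the continuum model.

This pair's own move of the gap, 0.2 kcal/mol, lies within the 0.9 kcal/mol that covers eight cases of ten; the pair's order holds: the cyclopropyl member has the lower barrier in the gas phase and in the conductor-like model of acetonitrile.

How often such an estimate holds was counted on some computed cases of the class; for further cases it may hold less often.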